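Which bonds have to be made and broken in `C[C:2]#[N+:7][C-:4](c1ccc(Br)cc1)[CH:3]=[CH2:8]>>C[C:2]1=[N:7][C:4](c2ccc(Br)cc2)=[CH:3][CH2:8]1`? As drawn, from left to right, this step is a 1,5-electrocyclisation of a C-vinyl nitrile ylide. C2-C8 is the new bond on the product side, and the drawing cuts no link between labelled atoms. The reactant is an open chain with two formal charges: N7 bears the positive one and C4 the negative one. C2 carries a methyl group and is triply bonded to N7. C4 carries a phenyl ring with bromine para to the point of attachment, and its third partner, beside N7 and that ring, is C3. C3 bears one hydrogen and is doubly bonded to C8, a methylene end. The product, `C[C:2]1=[N:7][C:4](c2ccc(Br)cc2)=[CH:3][CH2:8]1`, is a neutral ring of five atoms: C2, N7, C4, C3 and C8. On the way to it, C2-N7 drops to a double bond, C3-C8 drops to a single bond, and C4-C3 rises to a double bond. In the ring, C2 has three partners: the methyl carbon, N7 and C8. C8 is the ring's one atom with two hydrogens, set between C2 and C3, and N7 lies between C2 and C4.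

Each reaction energy is taken between the reactant and the product, each at its lowest located minimum; the comparison is of electronic energies in the gas phase; only the level of the energy changes: the geometries are those of B3LYP-D3(BJ)/def2-SVP. The reaction energy of this step is -43.2 kcal/mol at B3LYP-D3(BJ)/def2-SVP, -42.0 kcal/mol at B3LYP-D3(BJ)/def2-TZVP: the reaction energy shifts by +1.2 kcal/mol. Among the 99 steps counted for this class, the same change of level shifts the reaction energy by +1.2 kcal/mol in the median, by +0.6 kcal/mol to +1.9 kcal/mol in eight of ten; among those counted, this step lies inside that span. On a further step of the class, the class's rule gives its reaction energy at B3LYP-D3(BJ)/def2-TZVP as the one at B3LYP-D3(BJ)/def2-SVP plus 1.2 kcal/mol, usually to within 0.7 kcal/mol, as far as that span reaches from the median; it is the shift's spread that the margin measures: how near either level comes to the true value is another matter. On this step -43.2 kcal/mol plus 1.2 kcal/mol gives -42.0 kcal/mol, which is the value computed at B3LYP-D3(BJ)/def2-TZVP to the tenth.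

How often such an estimate holds was counted on some computed cases of the class; for further cases it may hold less often.

With the geometries unchanged, a better level, ωB97M-V/def2-TZVP, gives this step a reaction energy of -52.4 kcal/mol.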